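`Fc1ccc([C@@H:5]2[CH2:8][CH:9]=[N:4]2)cc1>>Fc1ccc(/[CH:5]=[N:4]/[CH:9]=[CH2:8])cc1`

`COC[C@@H:5]1[CH2:8][CH:9]=[N:4]1>>COC/[CH:5]=[N:4]/[CH:9]=[CH2:8]`

The pair shown is made of two reactions of a single class: from left to right as drawn, a four-electron ring opening of a 1-azetine each time.

The single change between the two structures is the group on C5: the 4-fluorophenyl member carries a 4-fluorophenyl group there, and the methoxymethyl member carries a methoxymethyl group. On the left-hand side of each reaction stands a four-membered ring of three carbons and one nitrogen. Its atoms run in the order C5, C8, C9, N4: C5 bears the group and one hydrogen, C8 is a methylene carbon, and C9 bears one hydrogen and is double-bonded to N4. On the right-hand side of each reaction stands an open chain with no four-membered ring, holding one carbon-nitrogen double bond and one carbon-carbon double bond. In both members, C8-C5 breaks, N4-C5 rises to a double bond, C8-C9 rises to a double bond, and C9-N4 drops to a single bond. C8 is now the terminal methylene carbon of the chain. On both sides the group is bonded directly to C5, an atom whose bonds change: on the left C5 is a ring carbon, and on the right it is the carbon end of the N4-C5 double bond. The fluorine stands para to the bond that joins the phenyl ring to C5. In the methoxymethyl group, a methylene carbon is bonded to C5 and carries the oxygen.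

The same structures, those optimised at B3LYP-D3(BJ)/def2-SVP, are used at both levels; one definition serves both members: right-hand side less left-hand side, taken between the reactant and the product, each at its lowest located minimum; neither the kind of energy nor the medium changes: each number is an electronic reaction energy in the gas phase; two reaction energies within 1.0 kcal/mol of each other are too close to call; otherwise the more negative one is named as the lower.

The 4-fluorophenyl member has a reaction energy of -17.4 kcal/mol at B3LYP/def2-SVP, the methoxymethyl member one of -9.3 kcal/mol; the 4-fluorophenyl member's reaction energy is the lower of the two, by 8.1 kcal/mol.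

The reaction energies at B3LYP-D3(BJ)/def2-SVP are -16.2 kcal/mol (the 4-fluorophenyl member) and -8.6 kcal/mol (the methoxymethyl member): a difference of 7.6 kcal/mol, and the 4-fluorophenyl member lies lower.

The difference, the methoxymethyl member's reaction energy less the 4-fluorophenyl member's, is what a formal exchange would cost or give: the methoxymethyl member's reaction forwards together with the 4-fluorophenyl member's backwards.

Between B3LYP/def2-SVP and B3LYP-D3(BJ)/def2-SVP the shifts in reaction energy are +1.2 kcal/mol for the 4-fluorophenyl member, +0.7 kcal/mol for the methoxymethyl member: the difference goes from +8.1 kcal/mol to +7.6 kcal/mol, a change of 0.5 kcal/mol.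

The count for this class covers 399 pairs built from 336 reactions: by size, reaction energies shift by 1.0 kcal/mol in the median and differences change by 0.3 kcal/mol; eight in ten differences change by no more than 0.7 kcal/mol; 312 pairs can be ranked at B3LYP/def2-SVP, and at B3LYP-D3(BJ)/def2-SVP the ranking is unchanged in 297, reversed in 1 and lost, as too close, in 14; this pair is part of that count.

Looking ahead to the next pair of this class, estimate the difference at B3LYP-D3(BJ)/def2-SVP by the one at B3LYP/def2-SVP; eight times out of ten the two lie within 0.7 kcal/mol; the lower member stays the lower in 297 of 312 pairs that can be ranked; one reaction energy alone shifts by 1.0 kcal/mol in the median, at least double the 0.3 kcal/mol of a difference; the accuracy of either level is not what these counts test.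

Carried over unchanged, this pair's difference would be off by 0.5 kcal/mol, within the 0.7 kcal/mol allowed; at B3LYP/def2-SVP as at B3LYP-D3(BJ)/def2-SVP, the lower reaction energy belongs to the 4-fluorophenyl member.

How often such an estimate holds was counted on some computed cases of the class; for further cases it may hold less often.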